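The forecaster could see the structures, the level, the medium and the bonds that change, and it could see no number of the calculation. The reaction as drawn is `c1ccc2c(c1)nc(c[n:1]2)C(F)(F)F.N(C)C([CH2:7][Cl:9])=O>>[n+:1]1([CH2:7]C(NC)=O)cc(nc2ccccc12)C(F)(F)F.[Cl-:9]`. The substrate is a benzene ring fused to a six-membered ring that holds two nitrogens. In that ring N1 is bonded to a ring carbon bearing hydrogen and to a fusion carbon, and the trifluoromethyl group stands on the carbon next to the other ring nitrogen. In the chloroacetamide, C7 bears Cl9 and the amide carbonyl carbon, and the amide nitrogen carries a methyl group. N1-C7 forms and C7-Cl9 breaks, and two neutral reactants give a cation and a chloride anion. The change drawn is a substitution of halide by the ring nitrogen of a pyridine-type ring.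

The forecaster reasoned that this separation of charge should make the step costly. The forecaster judged N1 a poor nucleophile. It argued that the second ring nitrogen and the trifluoromethyl group would reduce the electron density at N1. These factors should raise the barrier and lengthen the carbon-chlorine bond at the transition state. The carbonyl next to C7 was thought to activate that carbon toward backside displacement. The forecaster argued that the electron withdrawal of the carbonyl would help to accommodate the incoming nitrogen. The forecaster assumed that the amide hydrogen could lean toward the departing chloride to lower the barrier. Weighing these effects, the forecaster expected one figure for the barrier and one length for each changing bond at the saddle point. The forming bond should be clearly longer there than in the product, and the forecaster pictured it as well developed. The carbon-chlorine bond was expected to be strongly stretched.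

Geometries and energies are those of a neural network potential named OrbMol v2. The scale is gas-phase electronic energy, from the complex of the two partners, except where stated. For this step the calculation yields a barrier that comes to 39.5 kcal/mol. The blind guess of 31.0 kcal/mol for the barrier came out 8.5 kcal/mol too low. The path started from a single starting conformer.

Now the saddle point itself. GFN2-xTB yielded charges and Wiberg bond orders. The three reacting atoms show an angle N1-C7-Cl9 of 172° in the transition state. The substrate has given up charge at the transition state, and the chloroacetamide has taken up charge at the transition state. The bonds that change appear as N1-C7 with a bond order of 0.47 at the saddle and C7-Cl9 with a bond order of 0.39.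

What of the lengths? The breaking bond appears as C7-Cl9 at 1.79 Å at the reactant end. Next comes C7-Cl9 at 2.41 Å at the saddle. The guess of 2.40 Å for C7-Cl9 lay 0.01 Å too short. For the forming bond the calculated structures give N1-C7 at 1.48 Å at the end of the path. Beside that stands N1-C7 at 1.88 Å at the transition state. The forecast of 1.92 Å for N1-C7 lay 0.04 Å too long. The potential stands in for ωB97M-V in def2-TZVPD.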